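In the open-chain reactant of `C/[CH:6]=[CH:9]/[CH:5]=[CH:2]\[C:4](C(F)F)=[C:1]=O>>C[C@@H:6]1[CH:9]=[CH:5][CH:2]=[C:4](C(F)F)[C:1]1=O`, a difluoromethyl group sits on C4, next to the ketene carbon C1, and a methyl group sits on C6, at the other end of the carbon chain. The step drawn here, read from left to right, is a six-electron ring closure of a dienylketene to a cyclohexa-2,4-dienone. The reactant is an acyclic ketene whose chain runs from C1 through C4, C2, C5 and C9 to C6, and its three carbon-carbon double bonds are C1-C4, C2-C5 and C9-C6. The C2-C5 double bond is drawn with C4 and C9 on the same side. The product is a cyclic ketone, a six-membered carbocycle with two carbon-carbon double bonds. One new bond appears: C1-C6 forms and closes the ring between the ketene carbon and the carbon bearing the methyl group. No bond between two atoms is lost outright in the drawing. C1-C4 drops to a single bond, C2-C5 drops to a single bond, and C9-C6 drops to a single bond. C4-C2 rises to a double bond, and C5-C9 rises to a double bond. C1 changes from the central carbon of a ketene into a carbonyl carbon of the ring. C6 becomes a saturated ring carbon and a stereocentre, drawn with one defined configuration. The difluoromethyl group now stands on a ring carbon adjacent to that carbonyl carbon. For both reaction energies the reactant side's energy is taken off the product side's: a difference between the reactant and the product, each at its lowest located minimum; everything here is at B3LYP-D3(BJ)/def2-SVP in the gas phase, the geometries and harmonic frequencies too; the class is one in which one molecule becomes another. In electronic energy the reaction energy is -26.5 kcal/mol, with zero-point energy -24.7 kcal/mol: this step's correction comes to +1.8 kcal/mol. The correction is a change in zero-point energy, the energy that every vibration keeps even at absolute zero: as many molecules leave as entered, and what changes is how stiff the vibrations are. Whatever the class, over 14,077 computed steps in which one molecule becomes another, the largest with 26 non-hydrogen atoms, the correction has a median of 0.0 kcal/mol, and four in five lie between -0.9 kcal/mol and +1.8 kcal/mol; so a step of no known class is estimated by its electronic reaction energy unchanged, with 1.8 kcal/mol as the margin. In this class by itself 127 steps are counted: a median correction of +1.8 kcal/mol, with four in five from +1.6 kcal/mol to +2.3 kcal/mol; the step told here stands inside that range. The class's rule gives a further step's reaction energy with zero-point energy as its electronic reaction energy plus 1.8 kcal/mol, give or take 0.5 kcal/mol, as far as that range reaches from the median; the two margins come from how far the corrections scatter; the error of the level itself is in neither. On this step the coarser rule adds nothing: -26.5 kcal/mol against -24.7 kcal/mol computed, 1.8 kcal/mol apart, inside the coarser rule's margin of 1.8 kcal/mol. With the class's median, -26.5 kcal/mol plus 1.8 kcal/mol, the estimate for this step, -24.7 kcal/mol, meets the computed value to the tenth; here the class's rule comes nearer.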